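Question: what separates the four paths by which the nitrone and the alkene below can add to each other, and what barrier does each path have?

In `C/[CH:8]=[N+:7](/C)[O-:2]` C8 carries a methyl group and a hydrogen, N7 carries a methyl group and the formal positive charge, and O2 carries the formal negative charge. In `CCC/[CH:6]=[CH:3]/C` the double bond joins C3, which bears a methyl group, to C6, which bears a propyl chain. The reacting ends of the first molecule are C8 and O2, and those of the second are C3 and C6. Each end of the one must meet an end of the other, which leaves two pairings. In `C/[CH:8]=[N+:7](/C)[O-:2].CCC/[CH:6]=[CH:3]/C>>CCC[C@@H:6]1[C@H:8](C)[N:7](C)[O:2][C@H:3]1C` C8-C6 forms and O2-C3 forms, the pairing called methyl-bearing carbon at oxygen. In `C/[CH:8]=[N+:7](/C)[O-:2].CCC/[CH:6]=[CH:3]/C>>CCC[C@H:6]1[O:2][N:7](C)[C@@H:8](C)[C@@H:3]1C` C8-C3 forms and O2-C6 forms, the pairing called methyl-bearing carbon at carbon. Each pairing comes in an endo and an exo form, named by the methyl group of the alkene. On every path C8-N7 drops to a single bond, the double bond of the alkene drops to a single bond, and the product has a ring of five atoms: O2, N7, C8 and the two alkene carbons. The endo methyl-bearing carbon at oxygen path leads to `CCC[C@H]1[C@H](C)ON(C)[C@H]1C`, the endo methyl-bearing carbon at carbon path to `CCC[C@H]1ON(C)[C@@H](C)[C@@H]1C`, the exo methyl-bearing carbon at carbon path to `CCC[C@@H]1ON(C)[C@@H](C)[C@H]1C` and the exo methyl-bearing carbon at oxygen path to `CCC[C@@H]1[C@@H](C)ON(C)[C@H]1C`.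

The forecaster reasoned that the four paths would differ only in how their substituents press on one another. It reasoned that joining C8 to the methyl-bearing C3 would keep the methyl group on C8 away from the propyl chain. It argued that this would give the methyl-bearing carbon at carbon paths the lower barriers. The forecaster expected that the exo paths would lie below the endo paths, since exo substituents would point away from the methyl group on N7. It judged that the choice of endo or exo would count for more than the choice of pairing, since it would move both alkene substituents relative to that methyl group at once.

Here the level is ωB97M-V/def2-TZVP//B3LYP-D3(BJ)/def2-SVP in the gas phase, energies are told in electronic energy and a barrier is measured from the separated molecules, save where something else is named. On the order of the barriers, the blind forecast that the barriers would rise in the order the exo methyl-bearing carbon at carbon path, the exo methyl-bearing carbon at oxygen path, the endo methyl-bearing carbon at carbon path and the endo methyl-bearing carbon at oxygen path does not hold: in rising order of the barrier in electronic energy above the separated molecules at ωB97M-V/def2-TZVP//B3LYP-D3(BJ)/def2-SVP in the gas phase: the exo methyl-bearing carbon at oxygen path, 16.5 kcal/mol, and the endo methyl-bearing carbon at carbon path, 17.0 kcal/mol, about the same; the endo methyl-bearing carbon at oxygen path, 19.6 kcal/mol, and the exo methyl-bearing carbon at carbon path, 19.9 kcal/mol, about the same.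

What do the transition states look like? At each of them the reacting atoms form a ring of five atoms. Bond orders are Wiberg bond orders in the IAO basis, at B3LYP-D3(BJ)/def2-SVP. The transition state is early in all four paths.

Take the endo path that joins C8 to C6 and O2 to C3. Here C8-C6 stands at 40% of its change in bond order at the transition state of the endo methyl-bearing carbon at oxygen path, and O2-C3 stands at 36% of its change in bond order. C8-C6 and O2-C3 are about equally far along at the transition state of the endo methyl-bearing carbon at oxygen path, and this transition state has a synchronicity of 0.95 at the transition state of the endo methyl-bearing carbon at oxygen path.

The other endo path joins C8 to C3 and O2 to C6. On this path C8-C3 stands at 41% of its change in bond order at the transition state of the endo methyl-bearing carbon at carbon path, and O2-C6 stands at 35% of its change in bond order. Its transition state has a synchronicity of 0.93 at the transition state of the endo methyl-bearing carbon at carbon path.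

The exo path with the same pairing comes next. For this one C8-C3 stands at 40% of its change in bond order at the transition state of the exo methyl-bearing carbon at carbon path, and O2-C6 stands at 36% of its change in bond order. C8-C3 and O2-C6 are about equally far along at the transition state of the exo methyl-bearing carbon at carbon path, and the transition state has a synchronicity of 0.95 at the transition state of the exo methyl-bearing carbon at carbon path.

The remaining exo path joins C8 to C6 and O2 to C3. On average the two forming bonds stand at 38% of their change in bond order at the transition state of the exo methyl-bearing carbon at oxygen path, and its transition state has a synchronicity of 0.92 at the transition state of the exo methyl-bearing carbon at oxygen path.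

Now the barriers, path against path, with the exo methyl-bearing carbon at oxygen path as the point of comparison. The barrier in electronic energy above the separated molecules at ωB97M-V/def2-TZVP//B3LYP-D3(BJ)/def2-SVP in the gas phase of the endo methyl-bearing carbon at carbon path and that of the exo methyl-bearing carbon at oxygen path lie 0.5 kcal/mol apart, which counts as about the same. The exo methyl-bearing carbon at oxygen path and the endo methyl-bearing carbon at carbon path lie too close to name a winner. Against the same path, the barrier in electronic energy above the separated molecules at ωB97M-V/def2-TZVP//B3LYP-D3(BJ)/def2-SVP in the gas phase of the endo methyl-bearing carbon at oxygen path lies 3.1 kcal/mol above that of the exo methyl-bearing carbon at oxygen path. The remaining comparison is this: the barrier in electronic energy above the separated molecules at ωB97M-V/def2-TZVP//B3LYP-D3(BJ)/def2-SVP in the gas phase of the exo methyl-bearing carbon at carbon path lies 3.4 kcal/mol above that of the exo methyl-bearing carbon at oxygen path. Across the series the calculation has a range of 3.4 kcal/mol between the lowest and the highest value of the barrier in electronic energy above the separated molecules at ωB97M-V/def2-TZVP//B3LYP-D3(BJ)/def2-SVP in the gas phase in the series.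

The level of the geometries gives a second set of barriers, with a 13.7 kcal/mol barrier in electronic energy above the separated molecules at B3LYP-D3(BJ)/def2-SVP in the gas phase on the endo methyl-bearing carbon at oxygen path and an 11.4 kcal/mol barrier in electronic energy above the separated molecules at B3LYP-D3(BJ)/def2-SVP in the gas phase on the endo methyl-bearing carbon at carbon path. Beside them stand a 13.7 kcal/mol barrier in electronic energy above the separated molecules at B3LYP-D3(BJ)/def2-SVP in the gas phase on the exo methyl-bearing carbon at carbon path and an 11.0 kcal/mol barrier in electronic energy above the separated molecules at B3LYP-D3(BJ)/def2-SVP in the gas phase on the exo methyl-bearing carbon at oxygen path.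

Each path ends at its own product. In rising order of the reaction energy in electronic energy between the separate, relaxed molecules of the two sides at ωB97M-V/def2-TZVP//B3LYP-D3(BJ)/def2-SVP in the gas phase: the endo methyl-bearing carbon at carbon path, -34.1 kcal/mol, and the exo methyl-bearing carbon at oxygen path, -34.1 kcal/mol, about the same; the endo methyl-bearing carbon at oxygen path, -31.4 kcal/mol, and the exo methyl-bearing carbon at carbon path, -31.4 kcal/mol, about the same.

Does the reaction energy go along with the barrier here?

Among the four paths, in every pair that differs in both, the lower barrier in electronic energy above the separated molecules at ωB97M-V/def2-TZVP//B3LYP-D3(BJ)/def2-SVP in the gas phase goes with the lower reaction energy between the separate, relaxed molecules of the two sides.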